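Which way round does `C#[N+][O-]` add to the ring double bond of `COC1=CCCC1=O`?

Good question, and the fork can be read straight from the structures. Both paths start from the same two molecules and differ only in which end of one meets which carbon of the other. Let us put labels on them. `[CH:6]#[N+:2][O-:1]` is a chain of three atoms, C6, N2 and O1, with a formal positive charge on N2 and a formal negative charge on O1. `CO[C:4]1=[CH:5]CCC1=O` is a five-membered ring with the double bond C4-C5; the methoxy group stands on C4, and C4 is also joined to the carbonyl carbon, while C5 bears a hydrogen.

The two ends of the chain are C6 and O1, and the two carbons on offer are C4 and C5. That leaves two pairings. On path 1, `[CH:6]#[N+:2][O-:1].CO[C:4]1=[CH:5]CCC1=O>>CO[C@:4]12C(=O)CC[C@H:5]1[O:1][N:2]=[CH:6]2`, C6-C4 forms and O1-C5 forms. The product `CO[C@@:4]12[CH:6]=[N:2][O:1][C@@H:5]1CCC2=O` has C6 bonded to C4, the carbon with the methoxy group. On path 2, `[CH:6]#[N+:2][O-:1].CO[C:4]1=[CH:5]CCC1=O>>CO[C@@:4]12C(=O)CC[C@@H:5]1[CH:6]=[N:2][O:1]2`, C6-C5 forms and O1-C4 forms. The product `CO[C@:4]12[O:1][N:2]=[CH:6][C@H:5]1CCC2=O` has two oxygens on C4, that of the methoxy group and O1. The rest is shared. In the same step on either path, C4-C5 drops to a single bond and C6-N2 drops to a double bond, and the reacting atoms form a ring of five atoms at the transition state.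

To talk about how far the bonds have come, we need one convention: charges are IAO charges and bond orders are Wiberg bond orders in the IAO basis, at B3LYP-D3(BJ)/def2-SVP. Three questions are open now. How far have the two forming bonds come at each transition state, and do they keep pace? How high is each barrier? And what goes along with the lower barrier?

Start with path 1, the pairing of C6 with C4 and O1 with C5. The two forming bonds have made 30% of their change in bond order on average at the transition state of path 1. As for the balance between the two, at the transition state of path 1, O1-C5 and C6-C4 are about equally far along, and the calculation gives a synchronicity of 0.97 at the transition state of path 1.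

Turn now to path 2, with C6 going to C5 and O1 going to C4. The two forming bonds have made 21% of their change in bond order on average at the transition state of path 2. For the same balance, at the transition state of path 2, C6-C5 is further along than O1-C4, and here the calculation arrives at a synchronicity of 0.55 at the transition state of path 2. Across the pair, the transition state is early in both paths.

Now the heights. Energies are given in electronic energy at ωB97M-V/def2-TZVP//B3LYP-D3(BJ)/def2-SVP in the gas phase, unless something else is named, and a barrier is counted from the separated molecules. In the calculation, from path 2 to path 1 the barrier in electronic energy above the separated molecules at ωB97M-V/def2-TZVP//B3LYP-D3(BJ)/def2-SVP in the gas phase goes up by 5.1 kcal/mol, from 13.3 kcal/mol to 18.4 kcal/mol. Path 2 is favoured over path 1, of the paths computed. For comparison, the barrier in electronic energy above the separated molecules at B3LYP-D3(BJ)/def2-SVP in the gas phase on path 2, 6.1 kcal/mol, is lower than that on path 1, 13.0 kcal/mol. The products differ as well, and the two sides can be set against each other: the reaction energy in electronic energy between the separate, relaxed molecules of the two sides at ωB97M-V/def2-TZVP//B3LYP-D3(BJ)/def2-SVP in the gas phase on path 2, -45.6 kcal/mol, is lower than that on path 1, -39.6 kcal/mol.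

Now put the two transition states side by side, one question at a time. How far have the forming bonds come? The mean share of their change in bond order that the two forming bonds have made at the transition state of path 1, 30%, is larger than that at the transition state of path 2, 21%. How even is the pair? The synchronicity at the transition state of path 1, 0.97, is larger than that at the transition state of path 2, 0.55.

Next the charges, starting with the chain end C6. The charge on C6 at the transition state of path 2, -0.14 e, and that at the transition state of path 1, -0.16 e, are about the same. The two ring carbons come next: path 1 shows a charge of 0.13 e on C4 at the transition state of path 1 and a charge of -0.09 e on C5. Path 2 shows a charge of 0.17 e on C4 at the transition state of path 2 and a charge of -0.17 e on C5. The other chain end is O1. The charge on O1 at the transition state of path 1, -0.29 e, is more positive than that at the transition state of path 2, -0.34 e. Does the lower barrier go with the charge on O1 at the transition state? In this pair the lower barrier in electronic energy above the separated molecules at ωB97M-V/def2-TZVP//B3LYP-D3(BJ)/def2-SVP in the gas phase goes with the more negative charge on O1 at the transition state.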